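Two small molecules meet here. In `[CH2-:1][N+:2]#[C:5]C` C5 carries a methyl group, in `[CH:5]#[N+:2][CH2-:1]` the same atom carries a hydrogen, and nothing else differs. C1, at the other end of this three-atom chain, is a methylene end with a formal negative charge, and N2 between them carries a formal positive charge. The partner in both members is `[CH:8]1=[CH:6]OCC1`, a five-membered ring in which C6 bears the ring oxygen and C8 bears a ring methylene.

The methyl member runs as drawn here: `C[C:5]#[N+:2][CH2-:1].C1C[CH:8]=[CH:6]O1>>C[C:5]1=[N:2][CH2:1][C@@H:8]2CCO[C@H:6]12`. Two bonds form, C5-C6 and C1-C8, the N2-C5 triple bond drops to a double bond, and the C6-C8 double bond drops to a single bond. The group that varies therefore sits directly on an atom that gains a bond.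

What should a methyl group do on such an atom? From the structures one would expect it to work against the reaction. The forecaster reasoned that the methyl group would have to pass close to the ring oxygen as C5 meets C6. Electron donation from the methyl group should settle the dipole in its ground state and should weaken its interaction with the alkene. The forecaster concluded that the hydrogen member would have the lower barrier, by a definite gap.

Unless something else is named, barriers are counted from the separated molecules and given in electronic energy, in the gas phase, at ωB97M-V/def2-TZVP//B3LYP-D3(BJ)/def2-SVP. On the order of the two barriers, the blind forecast that the hydrogen member would have the lower barrier does not hold: the barrier in electronic energy above the separated molecules at ωB97M-V/def2-TZVP//B3LYP-D3(BJ)/def2-SVP in the gas phase for the methyl member, 8.6 kcal/mol, is lower than that for the hydrogen member, 9.8 kcal/mol. The blind forecast of 2.5 kcal/mol for the gap by which the hydrogen member would lie below the other, both barriers taken in electronic energy above the separated molecules at ωB97M-V/def2-TZVP//B3LYP-D3(BJ)/def2-SVP in the gas phase, came out 3.7 kcal/mol too large. From one member to the other, the barrier in electronic energy above the separated molecules at ωB97M-V/def2-TZVP//B3LYP-D3(BJ)/def2-SVP in the gas phase of the methyl member lies 1.2 kcal/mol below that of the hydrogen member.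

What does the transition state show at C5, the atom that bears the group? The bond to ask about there is C5-C6. C5-C6 at the transition state of the methyl member, 2.41 Å, is shorter than that bond at the transition state of the hydrogen member, 2.49 Å. The next question goes to the other end of the dipole, where C1-C8 closes. C1-C8 at the transition state of the hydrogen member, 2.40 Å, is shorter than that bond at the transition state of the methyl member, 2.52 Å.

Bond orders are Wiberg bond orders in the IAO basis, at B3LYP-D3(BJ)/def2-SVP. How evenly do the two bonds come along in each member? At the transition state of the methyl member, C5-C6 and C1-C8 are about equally far along, and C1-C8 and C5-C6 are about equally far along at the transition state of the hydrogen member. The two members are about the same in the share of its change in bond order that C5-C6 has made and the share of its change in bond order that C1-C8 has made, all at the transition state. The transition state is early in both members.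

Where does the step end? Each member closes to a fused pair of rings, `C[C:5]1=[N:2][CH2:1][C@@H:8]2CCO[C@H:6]12` with the methyl group on C5 and `C1=NC[C@H]2CCO[C@@H]12` with the hydrogen there. The reaction energy in electronic energy between the separate, relaxed molecules of the two sides at ωB97M-V/def2-TZVP//B3LYP-D3(BJ)/def2-SVP in the gas phase for the methyl member, -78.1 kcal/mol, is lower than that for the hydrogen member, -75.6 kcal/mol.

Does the barrier go along with the C1-C8 distance at the transition state in this pair?

In this pair the lower barrier in electronic energy above the separated molecules at ωB97M-V/def2-TZVP//B3LYP-D3(BJ)/def2-SVP in the gas phase goes with the longer C1-C8 distance at the transition state.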